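In the step `c1c(Cc2[c:8]c(c(c([nH]2)=O)-c2ccccc2)OC[CH:6]=[CH2:1])cccc1>>[nH]1c(Cc2ccccc2)[c:8]2[C@@H:6](COc2c(-c2ccccc2)c1=O)[CH2:1]`, C8 is a ring carbon of the pyridone that bears no substituent. One ring neighbour of C8 carries a benzyl group and the other an allyloxy group, and a phenyl group sits on the next ring carbon beyond the allyloxy carbon. In the allyl chain the internal alkene carbon C6 is bonded to the terminal methylene carbon C1. The bond C6-C8 forms, and C1-C6 becomes single. In the product the ether oxygen belongs to the new ring, and C1 is a radical carbon outside it. In kind, the step is a closure of a five-membered ring by an aryl radical on an allyl group.

The forecaster reasoned that C8 would carry a very reactive sigma radical. It expected a strongly exothermic addition, with a pi bond traded for a strong sigma bond. The forecaster concluded that the transition state would be early, with the forming C6-C8 bond long and the alkene hardly distorted. The forecaster argued that folding the short tether toward C8 would cost some energy, and it expected freezing the rotors of the allyl chain to add an entropy penalty. The free energy barrier should be the enthalpic barrier plus that penalty.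

For the alkene bond, the optimised structures give C1-C6 measuring 1.32 Å at the path's start and C1-C6 at 1.34 Å at the saddle. The forming bond shows C6-C8 at 2.36 Å in the transition structure. The forecast of 2.32 Å for C6-C8 is 0.04 Å shorter than the calculated value. The closed ring carries C6-C8 measuring 1.51 Å at the end of the path and C1-C6 at 1.49 Å at the path's product end.

As for the energies, the zero is the reactant-side minimum, with gas-phase free energy (298 K, 1 atm, low modes after Grimme). The origin of geometries and energies is a neural network potential, OrbMol v2. The step has a barrier of 2.3 kcal/mol. The blind forecast of 6.5 kcal/mol for the barrier lies 4.2 kcal/mol over the calculated value. The step as a whole comes with a reaction energy that comes to -36.3 kcal/mol from one end of the path to the other. The barrier belongs to one initial conformer. The potential stands in for ωB97M-V with def2-TZVPD.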